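For the step `CCC(=O)[C:6]#[N+:8][S-:7].COC(=O)[C:1]#[N:9]>>CCC(=O)[c:6]1[n:8][s:7][c:1](C(=O)OC)[n:9]1`, in which partner A is `CCC(=O)[C:6]#[N+:8][S-:7]`, which bears C6, S7 and N8, and partner B is `COC(=O)[C:1]#[N:9]`, which bears C1 and N9, which bonds change, how far have they come at the transition state, and how high is the barrier?

The frontier orbitals open the answer. The setting, unless another is named: free energy (low modes after Grimme, 1 atm), B3LYP-D3(BJ)/def2-SVP, the gas phase, with a barrier measured from the complex of the two partners. The calculation places the HOMO of partner A at -6.5 eV and the LUMO of partner A at -2.7 eV. Its counterpart has the HOMO of partner B at -8.9 eV and the LUMO of partner B at -2.1 eV. Which occupied orbital faces which empty one across the narrower gap? The gap from the HOMO of partner B to the LUMO of partner A, 6.2 eV, is larger than the gap from the HOMO of partner A to the LUMO of partner B, 4.4 eV.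

Now the structures. The step drawn here, read from left to right, is a 1,3-dipolar cycloaddition of a nitrile sulfide to a cyano group. In partner A, C6 carries a propanoyl group and is triple-bonded to N8, and N8 bears S7; the formal positive charge stands on N8 and the formal negative charge on S7. In partner B, C1 carries the methyl ester group and is triple-bonded to N9. Two bonds form: C6-N9 and S7-C1. No bond breaks as drawn. C6-N8 and N9-C1, the triple bonds of the partners, end up inside the new ring. The product holds a five-membered ring, and its two carbon atoms keep the propanoyl group and the methyl ester group. This leaves several questions open. How long are the new bonds at the transition state? How far has each come? Which partner hands over charge, and what does it cost to bend each partner into shape?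

The saddle point has 2.05 Å for C6-N9 and 2.63 Å for S7-C1 at the transition state. At the other end, the ring has C6-N9 measuring 1.37 Å at the product end of the path and S7-C1 measuring 1.74 Å. The optimised saddle point has a single imaginary frequency of 303i cm-1. Charges are IAO charges and bond orders are Wiberg bond orders in the IAO basis. As for progress, C6-N9 has covered 24% of the way to its product bond order at the transition state, and S7-C1 has covered 20% of the way to its product bond order. At the transition state, C6-N9 and S7-C1 are about equally far along, with a synchronicity of 0.89 at the transition state. The two drawn triple bonds stand at a bond order of 2.15 for C6-N8 at the transition state and a bond order of 2.58 for N9-C1. The transition state is early, and the path runs in one stage.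

Charge comes next: partner A has given up 0.10 e of charge at the transition state, and partner B has taken up 0.10 e of charge at the transition state.

The cost of bending comes in energies. The electronic distortion energy of partner A at B3LYP-D3(BJ)/def2-SVP in the gas phase, 15.3 kcal/mol, is larger than that of partner B, 3.6 kcal/mol. Opposite this cost stands an electronic interaction energy of -17.9 kcal/mol between the two distorted partners at the transition state at B3LYP-D3(BJ)/def2-SVP in the gas phase.

How high is the step? The calculation arrives at a barrier of 11.3 kcal/mol in free energy (low modes after Grimme, 1 atm) above the complex of the two partners at B3LYP-D3(BJ)/def2-SVP in the gas phase.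

Where does the step end? The path closes with a -41.9 kcal/mol reaction energy in free energy (low modes after Grimme, 1 atm) between the minima at the two ends of the path at B3LYP-D3(BJ)/def2-SVP in the gas phase. For steps of this kind the more reliable ωB97M-V/def2-TZVP puts the reaction energy about 8 kcal/mol lower than B3LYP-D3(BJ)/def2-SVP does, which would make it about -50 kcal/mol in free energy for this step.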